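Do the two new ring bonds of this step form in one movement, or does one of them come first? I write the reaction down: `C[C:5]#[N+:6][CH2-:1].COC[C:4](C)=[CH2:9]>>COC[C@@:4]1(C)[CH2:1][N:6]=[C:5](C)[CH2:9]1`. As drawn, from left to right, this step is a 1,3-dipolar cycloaddition of a nitrile ylide to an alkene. Partner A is `[CH2-:1][N+:6]#[C:5]C`, which bears C1, C5 and N6, and partner B is `[CH2:9]=[C:4](C)COC`, which bears C4 and C9.

I start with the drawn bonds. C5-C9 forms. C1-C4 forms. Nothing is drawn as broken, so two bonds form and none break. C9-C4 drops to a single bond. The triple bond at N6 becomes a double bond in the drawing. The product is a five-membered ring with one nitrogen in it.

Now the neighbours. C5 carries a methyl group. C4 carries a methyl group and a methoxymethyl group. C1 and C9 are both bare methylene ends. So each new bond joins a methylene end to a substituted carbon. That leaves me with questions. How long is each new bond at the saddle point? Which one has come further? Which partner gives electrons? How high is the barrier, and where does the step end?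

I fix one convention before I talk about bonds: the charges are IAO charges and the bond orders are of Wiberg's kind, in the IAO basis, at B3LYP-D3(BJ)/def2-SVP.

I go to the saddle point and take the distances. The optimised structure has 2.40 Å for C5-C9 and 2.54 Å for C1-C4 at the transition state. Distances alone leave the bonding open. I turn to the bond orders. Here I find C5-C9 with a bond order of 0.24 and C1-C4 with a bond order of 0.21. Has either new bond got in front? At the transition state, C5-C9 and C1-C4 are about equally far along, and on average the two forming bonds stand at 23% of their change in bond order at the transition state. I follow the whole path next. Along the path C5-C9 and C1-C4 change together, and along the path the bonds change in one stage. Where does that place the saddle point? The transition state is early.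

What of the bonds that were there from the start? At this point I see C9-C4 with a bond order of 1.65 at the transition state and C1-N6 with a bond order of 1.44. Which partner gives electrons? Partner A has given up 0.11 e of charge at the transition state, and partner B has taken up 0.11 e of charge at the transition state.

Now I need energies. One convention covers them: unless the sentence names something else, read every energy as free energy (harmonic, 1 M) at ωB97X-D/def2-SVP on geometries from B3LYP-D3(BJ)/def2-SVP in the gas phase and every barrier as measured from the complex of the two partners. How high is the climb from that complex? The calculation gives a 15.9 kcal/mol barrier in free energy (harmonic, 1 M) above the complex of the two partners at ωB97X-D/def2-SVP//B3LYP-D3(BJ)/def2-SVP in the gas phase.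

What does it cost to bend each partner into shape? The electronic distortion energy of partner A at B3LYP-D3(BJ)/def2-SVP in the gas phase, 10.5 kcal/mol, is larger than that of partner B, 5.7 kcal/mol. I set that cost against the pull between the bent partners. The 10.5 kcal/mol of electronic energy to distort partner A, the 5.7 kcal/mol of electronic energy to distort partner B and the electronic interaction energy of -11.2 kcal/mol between them add up to the barrier of 5.0 kcal/mol in electronic energy above the separated molecules at B3LYP-D3(BJ)/def2-SVP in the gas phase.

Where does the step end? It ends with a reaction energy that comes to -63.5 kcal/mol in free energy (harmonic, 1 M) between the minima at the two ends of the path at ωB97X-D/def2-SVP//B3LYP-D3(BJ)/def2-SVP in the gas phase.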